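`Cl/[CH:5]=[CH:4]\[CH:7]=[CH2:3].N#C/[CH:2]=[CH:6]/Cl`

Six carbon atoms, C3, C7, C4, C5, C2 and C6, make up the ring of reacting atoms at the saddle point, and every bond that changes in this step lies within it. The diene `Cl/[CH:5]=[CH:4]\[CH:7]=[CH2:3]` carries a chlorine atom on C5 and ends in a methylene group at C3. Its partner `N#C/[CH:2]=[CH:6]/Cl` bears the cyano group on C2 and a chlorine atom on C6. Reading the product `N#C[C@@H:2]1[C@@H:5](Cl)[CH:4]=[CH:7][CH2:3][C@H:6]1Cl` against these two molecules, C3-C6 forms and C5-C2 forms, so a cyclohexene closes. Within the diene, C3-C7 drops to a single bond, C4-C5 drops to a single bond, and C7-C4 rises to a double bond. In the other partner, C6-C2 drops to a single bond. The saddle point located for this step has the endo shape.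

The structures of the saddle point and of the minima on both sides were optimised at B3LYP-D3(BJ)/def2-SVP in the gas phase. The other levels considered here enter as single points on those structures. Two questions then stand open for this case. How high is the barrier at each of these levels? By how much does each value differ from that of the level used for the optimisation?

A convention is needed at this point: what follows is electronic energy at B3LYP-D3(BJ)/def2-SVP in the gas phase wherever nothing else is named, with each barrier counted from the separated molecules. At the level of the optimisation itself the step has a 19.3 kcal/mol barrier in electronic energy above the separated molecules at B3LYP-D3(BJ)/def2-SVP in the gas phase. Keeping to the same family of levels, the single points yield a 19.6 kcal/mol barrier in electronic energy above the separated molecules at B3LYP-D3(BJ)/6-31G(d)//B3LYP-D3(BJ)/def2-SVP in the gas phase. Turning to the second family, the calculation finds a 22.4 kcal/mol barrier in electronic energy above the separated molecules at M06-2X/6-31G(d)//B3LYP-D3(BJ)/def2-SVP in the gas phase. The remaining level provides a 22.5 kcal/mol barrier in electronic energy above the separated molecules at M06-2X/6-311+G(d,p)//B3LYP-D3(BJ)/def2-SVP in the gas phase.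

The reaction energies are taken in the same sequence. The optimisation level returns a reaction energy in electronic energy between the separate, relaxed molecules of the two sides at B3LYP-D3(BJ)/def2-SVP in the gas phase that comes to -43.7 kcal/mol. Next comes a reaction energy in electronic energy between the separate, relaxed molecules of the two sides at B3LYP-D3(BJ)/6-31G(d)//B3LYP-D3(BJ)/def2-SVP in the gas phase that comes to -44.4 kcal/mol. The third entry is a reaction energy in electronic energy between the separate, relaxed molecules of the two sides at M06-2X/6-31G(d)//B3LYP-D3(BJ)/def2-SVP in the gas phase that comes to -50.0 kcal/mol. The fourth is a reaction energy in electronic energy between the separate, relaxed molecules of the two sides at M06-2X/6-311+G(d,p)//B3LYP-D3(BJ)/def2-SVP in the gas phase that comes to -47.8 kcal/mol.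

What remains is the second question, the differences in the barrier for this one saddle point. Going from B3LYP-D3(BJ)/def2-SVP to B3LYP-D3(BJ)/6-31G(d)//B3LYP-D3(BJ)/def2-SVP, in electronic energy in the gas phase, moves the barrier, counted from the separated molecules, by 0.3 kcal/mol, which counts as about the same. Going from B3LYP-D3(BJ)/def2-SVP to M06-2X/6-31G(d)//B3LYP-D3(BJ)/def2-SVP, in electronic energy in the gas phase, raises the barrier, counted from the separated molecules, by 3.1 kcal/mol. Going from B3LYP-D3(BJ)/def2-SVP to M06-2X/6-311+G(d,p)//B3LYP-D3(BJ)/def2-SVP, in electronic energy in the gas phase, raises the barrier, counted from the separated molecules, by 3.2 kcal/mol.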